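The drawing to work from is `N(C(=O)[C@@H](N1CCC1=O)CCC)C[C@H]1c2nc[n:6]cc2C=N1.[CH3:5][Br:2]>>C1(=O)CCN1[C@H](C(=O)NC[C@@H]1N=Cc2c[n+:6](cnc12)[CH3:5])CCC.[Br-:2]`. On the substrate, the reacting atom N6 is a ring nitrogen, and each of its two ring neighbours is a carbon bearing one hydrogen. That ring has six members, holds two nitrogens and is fused to a five-membered ring. The amide and the four-membered lactam belong to the side chain on the five-membered ring. On the bromomethane, C5 carries three hydrogens and Br2, and nothing else. In the product, N6 bears C5 and a formal positive charge, and Br2 stands alone as bromide. N6-C5 forms and C5-Br2 breaks. In kind, the step is a displacement of halide from an alkyl halide by the ring nitrogen of a pyridine-type ring.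

As someone deciding whether to try this, I want one figure for the barrier. How high is it, what kind of energy is being quoted, and from which zero is it counted?

Turning to energies, values are gas-phase electronic energy, measured from the separated molecules, unless said otherwise. Both geometries and energies rest on OrbMol v2 (a neural network potential). The step faces a barrier that comes to 27.2 kcal/mol in electronic energy above the separate molecules. One initial conformer stands behind the barrier.

What happens once free energy is quoted? Treating low modes after Grimme places each vibration's entropy between that of a harmonic oscillator and that of a free rotor, closer to the rotor the softer the vibration, while zero-point energy and enthalpy stay harmonic. On that basis the step faces a barrier that comes to 40.6 kcal/mol in free energy (298 K, 1 atm, low modes after Grimme) above the separated molecules. Put as a shift, the barrier counted from the isolated molecules climbs by 13.4 kcal/mol once free energy is used instead of electronic energy.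

And the zero? The two molecules can also be counted as a pair. The same saddle point then carries a barrier that comes to 32.8 kcal/mol in electronic energy above the complex of the two partners. From the two partners' complex the electronic barrier is 5.6 kcal/mol higher than from the separated molecules. Beside that figure stands a barrier that comes to 34.7 kcal/mol in free energy above the complex of both partners. The potential imitates ωB97M-V with def2-TZVPD.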